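The drawing `Fc1cccc([C:10]2=[CH:4][CH2:1][CH:3]=[CH:2][CH2:5]2)c1>>Fc1cccc(-[c:10]2[cH:4][cH:1][cH:3][cH:2][cH:5]2)c1.[H][H]` puts a fluorophenyl group on C10, a ring carbon next to the reacting atom C5, with the fluorine meta to the link between the two rings. As drawn, from left to right, this step is a loss of dihydrogen from a cyclohexa-1,4-diene to an arene. The reactant has a six-membered carbon ring with two double bonds, one between C10 and C4, the other between C3 and C2. Between these double bonds stand the two saturated carbons, C1 and C5, opposite each other in the ring, each a methylene carbon bearing two hydrogens. C1 has the ring neighbours C4 and C3, each bearing one hydrogen and no other group. C5 has the ring neighbours C2, which bears one hydrogen, and C10, which bears the fluorophenyl group. So that group stands next to C5 and two ring bonds from C1, and the fluorine sits on the other ring, where no bond changes. Each methylene carbon gives up one hydrogen: H1-C1 breaks, C5-H5 breaks, and H1-H5 forms as the new bond of dihydrogen. Within the ring, C1-C4, C1-C3, C10-C5 and C5-C2, all single as drawn, gain double-bond character, while C4-C10 and C2-C3, the two drawn double bonds, give up part of theirs. What is new in the product is a benzene ring, in which C1 and C5 each bear one hydrogen and C10 bears the fluorophenyl group. Geometries from B3LYP-D3(BJ)/def2-SVP; on them electronic energies in the gas phase, barriers from the reactant at its lowest located minimum. This step's barrier is 50.3 kcal/mol at M06-2X/def2-TZVP and 49.5 kcal/mol at ωB97M-V/def2-TZVP: it moves by -0.8 kcal/mol. The 73 steps of its class computed alike show -0.7 kcal/mol in the median for that change, eight of ten between -0.9 kcal/mol and -0.4 kcal/mol: this step lies inside that span. In eight of ten or more of these steps the class's median, added to the barrier at M06-2X/def2-TZVP, gave the barrier at ωB97M-V/def2-TZVP to within 0.3 kcal/mol: on a next step of the class computed alike allow for that much. For this step the sum is 49.6 kcal/mol and the barrier at ωB97M-V/def2-TZVP 49.5 kcal/mol: 0.1 kcal/mol apart, within the allowance; taken as it is, the barrier at M06-2X/def2-TZVP misses that at ωB97M-V/def2-TZVP by 0.8 kcal/mol; this step is one of the 73 steps counted.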